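Reading the drawing first: `C[C@H:7]1[C:8](=O)[CH:1]=[C:5]1CC#N>>C/[CH:7]=[C:5](\CC#N)[CH:1]=[C:8]=O`. C7 carries a methyl group and one hydrogen and is a stereocentre. Its ring neighbour C5 carries a cyanomethyl group, a methylene with the cyano group on its end. C1 carries one hydrogen, and C8 is a carbonyl carbon bonded to both C1 and C7. The reactant is a four-membered all-carbon ring with a ketone and one double bond inside it. That ring double bond lies between C1 and C5, opposite the C8-C7 bond. Now the change itself: C8-C7 breaks, and the ring opens to a chain. C5-C7 rises to a double bond, C8-C1 rises to a double bond, and C1-C5 drops to a single bond. In the product, C8 bears two double bonds, one to C1 and one to its oxygen. C7 is no stereocentre now; it is one end of the new double bond to C5, drawn with a defined geometry.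

Of this reaction's class 40 reactions are computed by us and summarised on a card (the numbers of one class's reactions, counted together); each is, as drawn, an electrocyclic ring opening of a cyclobutenone to a vinylketene; without exception they start from a 4-methylcyclobutenone with a group at position 3; the card takes, of each reaction, the path that forms the new stereogenic double bond in the (E) form. All energies here are electronic, at ωB97M-V/def2-TZVP//B3LYP-D3(BJ)/def2-SVP in the gas phase, and a barrier is measured from the minimum at the reactant end of the path. On the card the middle eight tenths of the barriers run from 28.8 kcal/mol to 32.1 kcal/mol, around a median of 31.4 kcal/mol. Estimating each member by the median of all the others gives a mean absolute error of 1.0 kcal/mol, and 78% of the members come out within two kcal/mol. The other members' median gives this reaction 31.4 kcal/mol. 28.6 kcal/mol is the barrier from this reaction's own calculation. That lies under the lower end of the span of the card's middle eight tenths. The estimate came out 2.8 kcal/mol too high, a miss larger than the card's mean error of 1.0 kcal/mol. At the saddle point, for C8-C7 the card's middle eight tenths run from 2.09 Å to 2.14 Å, the card's estimate is 2.11 Å, the calculated length 2.09 Å.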